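The ring of six reacting atoms at the transition state of `CS[C:9](=[S:7])[O:4][C@@H:1](C(C)(C)C)[CH2:8][N+](=O)[O-]>>CS[C:9]([SH:7])=[O:4].CC(C)(C)/[CH:1]=[CH:8]\[N+](=O)[O-]` runs S7, C9, O4, C1, C8, H8, and every bond that changes lies in it. Its atoms can be read off the reactant `CS[C:9](=[S:7])[O:4][C@H:1]([CH2:8][N+](=O)[O-])C(C)(C)C`. C9 is bonded to S7 by a double bond, to O4 by a single bond, and to a sulfur that carries a methyl group; that sulfur stays attached to C9. O4 links C9 to C1, and C1 bears a tert-butyl group and one hydrogen. C8, the neighbour of C1, is a methylene carbon that bears the nitro group and two hydrogens, of which H8 is the one that travels. C1 is the only stereocentre of the reactant. The chain from S7 through C9, O4, C1 and C8 ends at H8, so S7 and H8 stand at the two ends of a path of six atoms. H8-S7 forms, and H8-C8 breaks in the same step; C1-O4 breaks as well. One bond thus forms and two break. C8 gives up H8 and C1 gives up O4, so C8-C1 rises to a double bond. O4 keeps its link to C9, and O4-C9 rises to a double bond, while C9-S7 drops to a single bond. Two molecules leave the step: `CS[C:9](=[O:4])[SH:7]`, in which C9 bears O4, S7 with the former H8 on it, and the sulfur with the methyl group; and `CC(C)(C)/[CH:1]=[CH:8]\[N+](=O)[O-]`, in which C1 and C8 share the double bond, with the tert-butyl group on C1 and the nitro group on C8 on the same side as drawn. The stereocentre at C1 is gone in that alkene.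

No structure was relaxed in a solvent: each number there rests on single points at the gas-phase geometries and is set against the gas phase; energies are electronic, at B3LYP-D3(BJ)/def2-SVP, the barrier counted from the minimum at the reactant end of the path; 0.5 kcal/mol or less counts as about the same. The calculation gives the step a barrier of 40.4 kcal/mol in the gas phase. With the conductor-like model, acetonitrile lowers the barrier by 1.2 kcal/mol; toluene lowers it by 0.6 kcal/mol. With SMD, acetonitrile lowers the barrier by 1.1 kcal/mol; toluene lowers it by 0.5 kcal/mol: the second counts as about the same as in the gas phase. Which of the two continuum models is used, the conductor-like one or SMD, moves the barrier by no more than 0.5 kcal/mol for either solvent. The charges are IAO charges. The named atoms as drawn are C1 and C8 of the chain, H8 on C8, O4, C9 and S7, and the bonds that change at them are H8-S7, which forms, H8-C8 and C1-O4, which break, C8-C1 and O4-C9, which rise to double bonds, and C9-S7, which drops to a single bond. Signs aside, the named atoms bear 0.16 e more charge at the transition state than at the reactant end of the path. In every 100 steps computed alike whose named atoms bear over 0.10 e more charge, signs aside, at the transition state, acetonitrile in the conductor-like model lowers the barrier in 64, raises it in 15 and leaves it about the same in 21: this step belongs to the 64 with the lower barrier; in SMD acetonitrile lowers this step's barrier. This step's gas-phase barrier is better taken from ωB97M-V/def2-TZVP, which on the same geometries gives 47.5 kcal/mol.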